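Which bonds between the labelled atoms have to be made and broken in `CC(=O)OC[C:7]([N-:8][N+:6]#[C:1]C)=[O:4]>>CC(=O)OC[c:7]1[n:8][n:6][c:1](C)[o:4]1`, and what does each side of the step consist of?

As drawn, from left to right, this step is a ring closure of an N-acyl nitrile imine to a 1,3,4-oxadiazole.

The one new bond is C1-O4, and it forms between the carbon that carries the methyl group and the carbonyl oxygen. No bond is gone on the product side. With the ring of the product written in localised bonds, C1-N6 drops from a triple to a double bond, C7-O4 drops to a single bond, and N8-C7 rises to a double bond.

The reactant is an open chain. C1 holds a methyl group and is triply bonded to N6, which bears the formal positive charge. N6 is bonded to N8, which bears the formal negative charge, and N8 is bonded to the carbonyl carbon C7. C7 also holds a methylene group, joined through an oxygen to an acetyl group.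

The product is a neutral oxadiazole with one five-membered ring and no formal charges. It carries the methyl group on C1 and the methylene group with its acetyl ester on C7.

One set of geometries, optimised at B3LYP-D3(BJ)/def2-SVP, serves both levels; electronic energies in the gas phase are used throughout; by reaction energy is meant the difference between the reactant and the product, each at its lowest located minimum.

The reaction energy of this step is -34.1 kcal/mol at M06-2X/def2-TZVP, -37.8 kcal/mol at ωB97M-V/def2-TZVP; that is a shift of -3.7 kcal/mol.

Among the 134 steps counted for this class, the median shift is -3.3 kcal/mol, with eight of ten between -3.6 kcal/mol and -3.1 kcal/mol; among those counted, this step lies under that span.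

On a further step of the class, take 3.3 kcal/mol off its reaction energy at M06-2X/def2-TZVP to estimate the one at ωB97M-V/def2-TZVP; 0.3 kcal/mol is the margin, as far as that span reaches from the median; what the margin covers is the shift's spread among the counted steps, not the error of either level.

Applied to this step, the rule turns -34.1 kcal/mol into -37.4 kcal/mol (less 3.3 kcal/mol); the value computed at ωB97M-V/def2-TZVP is -37.8 kcal/mol, 0.4 kcal/mol away, outside the margin.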